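`[CH:7]#[CH:2].C[CH2:3][CH2:5]N`

Notes to self on the double hydrogen transfer. On seeing the structures, the forecaster thought of a cyclic event in which both hydrogens would cross over in one go. The forecaster reasoned that such a transfer should be costly, because two strong bonds from carbon to hydrogen would have to stretch at once. It also reasoned that the linear partner would have to bend toward the shape of an alkene. Against that, the forecaster argued that the lone pair of the amino group on C5 should feed electron density into the carbon-carbon bond turning into a double bond, and it thought that the methyl group on C3 would add a little donation. The forecaster expected the overall reaction to release energy, since turning a triple bond into a double bond should pay back what taking two hydrogens off the amine would cost. Both effects were expected to ease the climb, yet the forecaster reasoned that the climb would remain a costly one, because both hydrogens would have to sit partway across in the ring. On geometry, the forecaster expected C3-H3 to be stretched somewhat past a normal bond while C7-H3 would still be long. The forecaster reasoned that the hydrogen would be passing between carbons of like electronegativity, and that the energy release should shift the saddle point a bit toward the reactant side. Its final call on the look of the transition state was that it should be central.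

Now the structures, so I can find my way later. The full labelled reaction is `[CH:7]#[CH:2].C[CH2:3][CH2:5]N>>[CH2:2]=[CH2:7].C/[CH:3]=[CH:5]\N`. For the names, partner A is `C[CH2:3][CH2:5]N`, which bears C3, H5, C5 and H3, and partner B is `[CH:7]#[CH:2]`, which bears C2 and C7. Read off the drawing: C2-H5 forms and C7-H3 forms, while C5-H5 breaks and C3-H3 breaks. The triple bond C2-C7 drops to a double bond, and C5-C3 rises to a double bond, which leaves `[CH2:2]=[CH2:7]` and the enamine `C/[CH:3]=[CH:5]\N`. The reacting atoms C2, H5, C5, C3, H3 and C7 form a ring of six atoms at the transition state.

Geometry of the saddle point comes next, starting on the H3 side. The optimised structure has C3-H3 at 1.23 Å at the transition state, against C3-H3 at 1.11 Å at the reactant end of the path. On this breaking bond, the blind forecast of 1.35 Å for C3-H3 at the transition state is 0.12 Å longer than the calculated value and counts as a hit. The other end of the same hydrogen shows C7-H3 at 1.59 Å, and it ends up as C7-H3 at 1.09 Å at the product end of the path. The blind forecast of 1.45 Å for C7-H3 at the transition state is 0.14 Å shorter than the calculated value and counts as a hit. For the H5 side I note only the comparisons: C2-H5 at the transition state, 1.34 Å, is shorter than C7-H3, 1.59 Å, and C3-H3 at the transition state, 1.23 Å, is shorter than C5-H5, 1.38 Å. The vibration that carries the system over the top is a single imaginary frequency of 1361i cm-1.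

How far have the bonds come? A word on definitions: bond orders are Wiberg bond orders in the IAO basis and charges are IAO charges, at B3LYP-D3(BJ)/def2-SVP. On the H5 side, C2-H5 has covered 50% of the way to its product bond order at the transition state, and C5-H5 has covered 51% of the way to its product bond order. On the H3 side, C7-H3 has covered 30% of the way to its product bond order, and C3-H3 has covered 31% of the way to its product bond order. As for the whole set, on average the four forming and breaking bonds stand at 41% of their change in bond order. Regarding where the saddle point sits on the path, the blind forecast that the transition state would be central holds: this is a central transition state. Charge moves too: partner A has given up 0.21 e of charge at the transition state.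

Energies are what remain. Convention for these notes: the level is ωB97M-V/def2-TZVP//B3LYP-D3(BJ)/def2-SVP in the gas phase and the energies are given in electronic energy, unless something else is named; a barrier is counted from the complex of the two partners. Between the two ends the calculation finds a reaction energy of -19.8 kcal/mol in electronic energy between the minima at the two ends of the path at ωB97M-V/def2-TZVP//B3LYP-D3(BJ)/def2-SVP in the gas phase. For the cost of getting each partner into shape, the 35.4 kcal/mol of electronic energy to distort partner A, the 20.1 kcal/mol of electronic energy to distort partner B and the electronic interaction energy of -20.0 kcal/mol between them add up to the barrier of 35.5 kcal/mol in electronic energy above the separated molecules at B3LYP-D3(BJ)/def2-SVP in the gas phase. The climb itself comes out as a 48.1 kcal/mol barrier in electronic energy above the complex of the two partners at ωB97M-V/def2-TZVP//B3LYP-D3(BJ)/def2-SVP in the gas phase. Set against that number, the blind forecast of 48.0 kcal/mol for the barrier in electronic energy above the complex of the two partners at ωB97M-V/def2-TZVP//B3LYP-D3(BJ)/def2-SVP in the gas phase lies 0.1 kcal/mol under the calculated value and counts as a hit.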